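`COc1ccc([C:2]#[N+:4][CH2-:6])cc1.CS[C:1]#[CH:9]>>COc1ccc([C:2]2=[N:4][CH2:6][CH:9]=[C:1]2SC)cc1`

`COc1ccc([C:2]#[N+:4][CH2-:6])cc1.C[C:1]#[CH:9]>>COc1ccc([C:2]2=[N:4][CH2:6][CH:9]=[C:1]2C)cc1`

Each of the two reactions drawn here, read from left to right, is a 1,3-dipolar cycloaddition of a nitrile ylide to an alkyne.

The methylthio member and the methyl member start from the same nitrile ylide. In it, a para-methoxyphenyl ring stands on C2, C2 is triply bonded to N4, which bears the formal positive charge, and N4 is joined to the methylene end C6, which bears the formal negative charge. The other molecule is in each case a terminal alkyne, with C1 and C9 joined by a triple bond and a hydrogen on C9.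

The bond changes are the same in both members. Two bonds form: C2-C1, from the ylide carbon that bears the ring to the substituted alkyne carbon, and C6-C9, from the methylene end to the alkyne carbon that bears hydrogen. No bond is drawn as breaking. C1-C9 drops to a double bond, and the carbon-nitrogen triple bond of the ylide drops to a double bond as well.

The one group that is changed stands on C1, an atom that gains a bond. The methylthio member has a methylthio group there, bound to C1 through sulfur, and the methyl member has a methyl group.

Each product is a neutral five-membered ring of four carbon atoms and one nitrogen atom, with two double bonds in the ring. The ring runs through C2, N4, C6, C9 and C1, with double bonds between C2 and N4 and between C9 and C1. The para-methoxyphenyl ring remains on C2, and the methylthio or methyl group remains on C1.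

A barrier means, for both members, the height above the separated molecules; the barriers are told in electronic energy, in the gas phase; a gap is called only where it is larger than 1.0 kcal/mol; no structure is optimised anew for either level: the geometries are those of B3LYP-D3(BJ)/def2-SVP.

For the methylthio member the barrier at M06-2X/def2-TZVP is 5.4 kcal/mol, for the methyl member it is 10.6 kcal/mol; the gap is 5.2 kcal/mol, and the lower barrier is the methylthio member's.

The methylthio member's barrier stands at 4.8 kcal/mol and the methyl member's at 10.0 kcal/mol at ωB97M-V/def2-TZVP; between the two lies a gap of 5.2 kcal/mol, the methylthio member being the lower.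

The methylthio member's barrier moves by -0.6 kcal/mol from M06-2X/def2-TZVP to ωB97M-V/def2-TZVP, the methyl member's by -0.6 kcal/mol; the gap, the methyl member's barrier less the methylthio member's, stays at +5.2 kcal/mol: no move, to the tenth.

Across 173 counted pairs of 185 reactions in this class, by size, the median move is 0.4 kcal/mol for a barrier and 0.2 kcal/mol for a gap, and eight gaps of ten move by 0.3 kcal/mol or less; of the 101 pairs whose gap is called at M06-2X/def2-TZVP, the order is kept at ωB97M-V/def2-TZVP by 97, turned round by none and too close to call for 4; the count holds this pair too.

Turning to a further pair of the class, the gap at M06-2X/def2-TZVP carries over to ωB97M-V/def2-TZVP as it is, within 0.3 kcal/mol in eight cases of ten; the barriers themselves move at least twice as far: 0.4 kcal/mol in the median against 0.2 kcal/mol; the 0.3 kcal/mol comes from the spread of the gaps' moves and holds nothing of the error of either level.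

This pair's gap moves by 0.0 kcal/mol, within the 0.3 kcal/mol that eight of ten keep; the pair's order holds: the methylthio member has the lower barrier at M06-2X/def2-TZVP and at ωB97M-V/def2-TZVP.

How often such an estimate holds was counted on some computed cases of the class; for further cases it may hold less often.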